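For the step `Fc1cc(F)cc([C:2]([C:3]2=[C:8]([CH3:5])CCC2)=[O:9])c1>>Fc1cc(F)cc(/[C:2](=[C:3]2\CCC[C:8]2=[CH2:5])[OH:9])c1`, how high is the barrier and what does the transition state look like?

The forecaster could see the two structures, the bonds that change, the level and the medium, but it could see no number of the calculation. The structures themselves show this much. The reactant is built on a five-membered carbon ring. In that ring C3 and C8 are joined by a double bond. C8 bears the methyl group, whose carbon is C5, and C3 bears the carbonyl carbon C2. C2 carries O9 and the difluorophenyl group. H5 is one of the hydrogens of the methyl group, and in the product it sits on O9: the H5-C5 bond breaks and the H5-O9 bond forms. In the same step C5-C8 rises to a double bond, C3-C2 rises to a double bond, C8-C3 drops to a single bond and C2-O9 drops to a single bond.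

The step drawn here, read from left to right, is a [1,5] sigmatropic shift of hydrogen from a methyl group, cis to the carbonyl group, to the oxygen of an enone or enal, giving a dienol.

The forecaster reasoned that the hydrogen would have to leave a methyl carbon that it mistook for unactivated, though C5 is in fact allylic, at the γ position of the enone. It thought the oxygen lone pair would have to be brought to the hydrogen while the ring reached a near-planar arrangement. The forecaster judged that nothing in the molecule would give real help, and it argued that the rigid ring should resist the exocyclic methylene. The forecaster assumed that the dienol would be less stable than the enone because a carbon-oxygen double bond would be traded for a carbon-carbon double bond. The forecaster concluded that these points should fix the barrier in free energy. The forecaster reasoned that an uphill step should displace the transition state toward the product side, and it expected a late transition state. It expected the carbon-hydrogen bond to be stretched past its midpoint and the forming oxygen-hydrogen bond to be already short.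

Now the calculation, beginning with the height of the climb. Here the level is ωB97M-V/def2-TZVP//B3LYP-D3(BJ)/def2-SVP in the gas phase, energies are told in free energy (harmonic, 1 M) and a barrier is measured from the minimum at the reactant end of the path, save where something else is named. The calculation gives a barrier of 29.6 kcal/mol in free energy (harmonic, 1 M) above the minimum at the reactant end of the path at ωB97M-V/def2-TZVP//B3LYP-D3(BJ)/def2-SVP in the gas phase. The blind forecast of 42.0 kcal/mol for the barrier in free energy (harmonic, 1 M) above the minimum at the reactant end of the path at ωB97M-V/def2-TZVP//B3LYP-D3(BJ)/def2-SVP in the gas phase came out 12.4 kcal/mol too high. The step as a whole carries a 13.7 kcal/mol reaction energy in free energy (harmonic, 1 M) between the minima at the two ends of the path at ωB97M-V/def2-TZVP//B3LYP-D3(BJ)/def2-SVP in the gas phase.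

Next comes the saddle point itself, which has a single imaginary frequency of 1792i cm-1. The path has a single stage. Of the stretching of the two forming and breaking bonds in the imaginary mode, H5-O9 makes up 55%.

The departing hydrogen starts out with H5-C5 at 1.10 Å at the reactant end of the path. The optimised saddle point has H5-C5 at 1.39 Å at the transition state. The forecast of 1.45 Å for H5-C5 came out 0.06 Å too long, which counts as a hit.

On the oxygen side, the same structure has H5-O9 at 1.25 Å. The forecast of 1.22 Å for H5-O9 came out 0.03 Å too short, which counts as a hit. The finished hydroxyl group has H5-O9 at 0.97 Å at the product end of the path.

For the look of the transition state, the bond orders are of Wiberg's kind, in the IAO basis and the charges are IAO charges, at B3LYP-D3(BJ)/def2-SVP. The two bonds to the moving hydrogen stand as H5-O9 with a bond order of 0.42 at the transition state and H5-C5 with a bond order of 0.43. Along the chain of heavy atoms stand C5-C8 with a bond order of 1.37 and C3-C2 with a bond order of 1.34. The same chain also holds C8-C3 with a bond order of 1.35 and C2-O9 with a bond order of 1.38.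

The moving hydrogen carries a charge of 0.15 e on H5 at the reactant end of the path, then a charge of 0.27 e on H5 at the transition state. The carbon it leaves carries a charge of -0.40 e on C5 at the reactant end of the path, then a charge of -0.46 e on C5 at the transition state. The oxygen that receives it carries a charge of -0.42 e on O9 at the reactant end of the path, then a charge of -0.44 e on O9 at the transition state.

Counted bond by bond, H5-C5 has made 55% of its change in bond order, and H5-O9 has made 51% of its change in bond order. For the pair, at the transition state, H5-C5 and H5-O9 are about equally far along.

That leaves the position of the saddle point on the path. The two forming and breaking bonds have made 53% of their change in bond order on average at the transition state. The blind forecast that the transition state would be late does not hold: this is a central transition state.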